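What are the barrier of the step below and the length of its new bond at the saddle point? The forecaster could see the structures, the bonds that change, the level and the medium, and it could see no number of the calculation. The step in front of it is `n1c(c(cnc1Nc1cc(F)cc(c1)F)Cl)N1[C@H](C(N[c:8]2[cH:9][c:1](C(N(C)C)=O)c(cc2)N2CCN(C)CC2)=O)CCC1.[CH3:5]>>[C@@H]1(C(=O)N[C:8]2=CC=C(N3CCN(C)CC3)[C:1]([C@@H:9]2[CH3:5])C(N(C)C)=O)CCCN1c1c(Cl)cnc(Nc2cc(F)cc(c2)F)n1`. As drawn, the step is an attack of a small carbon radical on a carbon of a six-membered aromatic ring. In the substrate, C9 is a ring carbon bearing hydrogen, set between C1, which bears the dimethylamide group, and C8, which bears the amide nitrogen. The bond C9-C5 forms, and C9-C1 and C8-C9 each drop to a single bond.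

The forecaster reasoned that the new bond would cost the ring its aromatic character, so a real barrier should remain. It expected the unpaired electron to sit mainly on C1, on C8 and on the ring carbon para to C9. Sharing of that spin by the carboxamide at C1 and by the nitrogen at C8 should lower the barrier slightly. The forecaster judged that the carboxamide would also help a mildly nucleophilic methyl radical, and that the piperazine would work weakly against it. It expected some cost from the two substituents beside C9. It thought a twist of the carboxamide by its piperazine neighbour would limit that group's help. Dispersion attraction in so large a molecule should also lower the energy of the transition state. The forecaster concluded that the barrier should lie a little below that of benzene. It pictured an early radical addition and inferred the length of the forming C9-C5 bond from that.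

A neural network potential named OrbMol v2 produced both geometries and energies. Barriers count from the isolated molecules, as gas-phase electronic energy. The two sides of the step differ by a -19.9 kcal/mol reaction energy between the isolated, relaxed molecules of the two sides. The climb to the transition state comes out as a barrier that comes to 5.7 kcal/mol. The blind guess of 7.0 kcal/mol for the barrier proved 1.3 kcal/mol too high. The barrier comes from a single initial conformer.

The geometry answers the second part of the question, and the two ring bonds at C9 open it, with C9-C1 of length 1.39 Å at the reactant end of the path and C8-C9 measuring 1.39 Å at the reactant end. The saddle point has a C9-C1 separation of 1.41 Å at the saddle point and C8-C9 measuring 1.41 Å at the saddle point. The new ring carbon in the product has C9-C1 measuring 1.51 Å at the end of the path and C8-C9 measuring 1.49 Å at the end of the path. The new bond there comes out with a C9-C5 distance of 1.55 Å in the path's last minimum. The answer on the new bond is C9-C5 measuring 2.18 Å at the saddle point. The forecast of 2.28 Å for C9-C5 proved 0.10 Å too long. The potential was trained to match ωB97M-V with def2-TZVPD. A fit to DFT on related steps raised the energy of the separated reactants by four tenths of a kcal/mol.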